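Start with the drawing, the one thing here that needs no trust: `OC[c:2]1[n:3][n:11][cH:8][n:6][n:5]1.C[C:9]#[CH:10]>>C[C:9]1=[CH:10][C@:2]2(CO)[N:3]=[N:11][C@H:8]1[N:6]=[N:5]2`. The ring on the left is a six-membered tetrazine of two carbons and four nitrogens. C2 carries the hydroxymethyl group and C8 carries a hydrogen. On the alkyne, C10 carries a hydrogen and C9 a methyl group. The two new bonds are C2-C10 and C8-C9, the C9-C10 triple bond becomes a double bond, and in the product N5-N6 and N3-N11 are drawn as double bonds. The other member is `Br[c:2]1[n:3][n:11][cH:8][n:6][n:5]1` with the same alkyne: a bromine stands on C2 in place of the hydroxymethyl group. The one change sits directly on an atom that takes on a new bond.

What should that change do to the barrier? The forecaster reasoned that the rate would depend mainly on how low the empty orbital of the ring sits. It thought a bromine would pull density out of the ring and lower that orbital. The forecaster judged the hydroxymethyl group to be close to neutral electronically. It expected the bromo member to have the lower barrier and guessed a size for the gap.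

Unless something else is named, an energy here is an electronic energy at ωB97M-V/def2-TZVP on geometries from B3LYP-D3(BJ)/def2-SVP in the gas phase and a barrier is counted from the separated molecules. On the direction, the blind forecast that the bromo member would have the lower barrier does not hold: the barrier in electronic energy above the separated molecules at ωB97M-V/def2-TZVP//B3LYP-D3(BJ)/def2-SVP in the gas phase for the hydroxymethyl member, 14.9 kcal/mol, is lower than that for the bromo member, 17.0 kcal/mol. The size is the second matter. The blind forecast of 2.5 kcal/mol for the gap by which the bromo member would lie below the other, both barriers taken in electronic energy above the separated molecules at ωB97M-V/def2-TZVP//B3LYP-D3(BJ)/def2-SVP in the gas phase, came out 4.6 kcal/mol too large. Stated from one member to the other, the barrier in electronic energy above the separated molecules at ωB97M-V/def2-TZVP//B3LYP-D3(BJ)/def2-SVP in the gas phase of the hydroxymethyl member lies 2.1 kcal/mol below that of the bromo member.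

A gap between barriers is only a pair of energies. What has to be known next is what the two saddle points look like, atom by atom, and that needs terms of its own. Bond orders are Wiberg bond orders in the IAO basis and charges are IAO charges, at B3LYP-D3(BJ)/def2-SVP.

The group stands on C2. The bond to ask about is C2-C10: how long is it in each member? C2-C10 at the transition state of the bromo member, 2.15 Å, is longer than that bond at the transition state of the hydroxymethyl member, 2.10 Å. What of the other new bond, C8-C9, at the carbon that carries the hydrogen? C8-C9 at the transition state of the hydroxymethyl member, 2.24 Å, is longer than that bond at the transition state of the bromo member, 2.19 Å.

How evenly do the two bonds form within one structure? In the bromo member, C2-C10 at the transition state of the bromo member, 2.15 Å, is shorter than C8-C9, 2.19 Å, and C2-C10 and C8-C9 are about equally far along at the transition state of the bromo member. In the hydroxymethyl member, C8-C9 at the transition state of the hydroxymethyl member, 2.24 Å, is longer than C2-C10, 2.10 Å.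

Lengths are one thing; what about the substituted carbon itself? The charge on C2 at the transition state of the bromo member, 0.11 e, is more negative than that at the transition state of the hydroxymethyl member, 0.18 e. For the other three reacting carbons, the two members are about the same in the charge on C8, the charge on C10 and the charge on C9, all at the transition state.

Where on the path do these saddle points stand? The transition state is early in both members. And where does the step end? The reaction energy in electronic energy between the separate, relaxed molecules of the two sides at ωB97M-V/def2-TZVP//B3LYP-D3(BJ)/def2-SVP in the gas phase for the bromo member, -40.0 kcal/mol, and that for the hydroxymethyl member, -40.5 kcal/mol, are about the same.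

One doubt remains: how much of all this hangs on the method behind the energies? The barrier in electronic energy above the separated molecules at B3LYP-D3(BJ)/def2-SVP in the gas phase for the hydroxymethyl member, 10.7 kcal/mol, is lower than that for the bromo member, 13.5 kcal/mol.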